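Let's begin with the bonds that have to be made, and for that you need the reaction as drawn: `C/[N+:5]([O-:9])=[CH:3]/c1ccc(F)cc1.C[C:8]#[C:4]C(F)(F)F>>C[N:5]1[O:9][C:8](C)=[C:4](C(F)(F)F)[C@H:3]1c1ccc(F)cc1`. Two bonds form, C3-C4 and O9-C8. C3-N5 drops to a single bond. C4-C8 is a triple bond on the left and a double bond on the right.

Now take the two partners one at a time, and keep your finger on the labels. In `C/[N+:5]([O-:9])=[CH:3]/c1ccc(F)cc1`, N5 carries a methyl group and a formal positive charge, O9 carries a formal negative charge, and C3 carries one hydrogen and the fluorophenyl ring. In `C[C:8]#[C:4]C(F)(F)F`, C8 carries a methyl group and C4 carries the trifluoromethyl group. Read the new bonds again: O9 goes to C8, the carbon with the methyl group, and C3 goes to C4, the carbon with the trifluoromethyl group. Now look at the right side, `C[N:5]1[O:9][C:8](C)=[C:4](C(F)(F)F)[C@H:3]1c1ccc(F)cc1`. You have a ring of five atoms there, and going round it you pass N5, O9, C8, C4 and C3. N5 keeps its methyl group and carries no formal charge. C3 keeps its hydrogen and its fluorophenyl ring, and it is a stereocentre.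

As drawn, from left to right, this step is a 1,3-dipolar cycloaddition of a nitrone to an alkyne.

The bonds to watch from here on are C3-C4 and O9-C8. Before you see an energy, two conventions. Here the level is B3LYP-D3(BJ)/def2-SVP in the gas phase, energies are told in electronic energy and a barrier is measured from the complex of the two partners, save where something else is named. Bond orders are Wiberg bond orders in the IAO basis and charges are IAO charges.

Now for the path itself. The path runs in one stage. Where does the transition state lie? 43% of the stretch of the path in which the bonds change lies before the transition state. Keep your eye on C3 and C4, and on O9 and C8, at this place on the path: 43% into the stretch of the path in which the bonds change, the electronic energy at B3LYP-D3(BJ)/def2-SVP in the gas phase stands at 17.3 kcal/mol above the complex of the two partners; C3-C4 is 2.24 Å long (bond order 0.30), O9-C8 is 2.04 Å long (0.34).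

How high is the barrier? The calculation finds a barrier that comes to 17.3 kcal/mol above the complex of the two partners, in electronic energy at B3LYP-D3(BJ)/def2-SVP in the gas phase. Beside it stands a barrier that comes to 18.7 kcal/mol above the complex of the two partners, in electronic energy at ωB97M-V/def2-TZVP//B3LYP-D3(BJ)/def2-SVP in the gas phase.

How far have the bond changes come at the transition state? Judged by how far the bond changes have come at the transition state, 31% on average (under 40% early, over 60% late), the transition state is early; the per cent of the stretch says where it lies on the way, which is another measure.

Now go on along the path, and take C3-C4 and O9-C8 once more: 96% into the stretch of the path in which the bonds change, the electronic energy at B3LYP-D3(BJ)/def2-SVP in the gas phase stands at 23.1 kcal/mol below the complex of the two partners; C3-C4 is 1.62 Å long (bond order 0.91), O9-C8 is 1.42 Å long (1.01). Note that the path goes on beyond the point at 96% of that stretch: the energy there is still 15.5 kcal/mol above the minimum at the product end of the path. For the step as a whole you have a reaction energy that comes to -38.6 kcal/mol between the minima at the two ends of the path, in electronic energy at B3LYP-D3(BJ)/def2-SVP in the gas phase.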